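Let us put on the board what the forecaster could see, and what it could not. It had the two drawn molecules, the list of bonds that change, the level, the medium and the questions. It had no energy, no length and no bond order from any calculation. To fix the names, partner A is `CO[C:5]1=[CH:2][CH:4]=[CH:3]C1`, which bears C2, C3, C4 and C5, and partner B is `[CH2:9]=[CH:7]C=O`, which bears C7 and C9. In partner A a methoxy group stands on C5, and the chain C5, C2, C4, C3 lies in a five-membered ring that a methylene group closes. In partner B the aldehyde group stands on C7, and C9 is the methylene end. C5-C9 forms and C3-C7 forms. C5-C2 drops to a single bond, C4-C3 drops to a single bond, C2-C4 rises to a double bond, and C9-C7 drops to a single bond. The whole reaction is `CO[C:5]1=[CH:2][CH:4]=[CH:3]C1.O=C[CH:7]=[CH2:9]>>CO[C@@:5]12C[C@@H:3]([CH:4]=[CH:2]1)[C@H:7](C=O)[CH2:9]2`, and the product `CO[C@]12C=C[C@H](C1)[C@H](C=O)C2` is bicyclic.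

Now the reasoning from the structures alone. The forecaster pictured one pass over one saddle that closes both new bonds. It reasoned that the methoxy group would push electron density toward C3, and it reasoned that the aldehyde group would make C9 the electrophilic end of the alkene. The forecaster judged that this path does not pair those two sites with each other, so the two new bonds should form unevenly. It expected C5-C9 to be the shorter contact and C3-C7 the longer one. For the barrier, the forecaster argued that the weaker pairing and the exo shape would both add to the climb, and it expected the cost of uniting two molecules to add further. The saddle point should come early, with long forming bonds.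

We turn to the calculation, and we begin with geometry. The reacting atoms form a ring of six atoms at the saddle point, in the exo shape, with the aldehyde carbonyl group s-cis to the C9-C7 double bond, and the vibrational analysis there shows a single imaginary frequency of 437i cm-1. The optimised saddle point has C5-C9 at 2.08 Å at the transition state. On that contact, the forecast of 2.18 Å for C5-C9 is 0.10 Å longer than the calculated value and counts as a hit. The other new bond appears with C3-C7 at 2.36 Å. The forecast of 2.32 Å for C3-C7 is 0.04 Å shorter than the calculated value and counts as a hit.

How far have the bonds come? One convention before we answer: the charges are IAO charges and the bond orders are of Wiberg's kind, in the IAO basis, at B3LYP-D3(BJ)/def2-SVP. For the bond at the methoxy-bearing carbon, C5-C9 stands at 45% of its change in bond order at the transition state. For its companion, C3-C7 stands at 31% of its change in bond order. Over the pair, the two forming bonds have made 38% of their change in bond order on average. As to where the saddle point lies along the path, the blind forecast that the transition state would be early holds: the transition state is early.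

What holds the two partners at that geometry, and what does it cost them? For the energies we need a convention too: energies are given in free energy (harmonic, 1 atm) at ωB97M-V/def2-TZVP//B3LYP-D3(BJ)/def2-SVP in the gas phase, unless something else is named, and a barrier is counted from the separated molecules. Bending the two molecules into their shapes at the saddle point has its price, and the electronic distortion energy of partner A at B3LYP-D3(BJ)/def2-SVP in the gas phase, 20.6 kcal/mol, is larger than that of partner B, 11.0 kcal/mol. Against that price stands an electronic interaction energy of -23.5 kcal/mol between the two distorted partners at the transition state at B3LYP-D3(BJ)/def2-SVP in the gas phase. Charge moves as well, and partner A has given up 0.19 e of charge at the transition state.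

That leaves the height of the climb. How does it depend on the functional? Here keeping the structures of the saddle point and of the minima on both sides as B3LYP-D3(BJ)/def2-SVP gave them, the barrier in free energy (harmonic, 1 atm) above the separated molecules in the gas phase is 23.5 kcal/mol at B3LYP-D3(BJ)/def2-SVP, 24.1 kcal/mol at PBE0-D3(BJ)/def2-TZVP, 29.8 kcal/mol at ωB97X-D/6-311+G(d,p), 27.5 kcal/mol at ωB97X-D/def2-SVP and 29.8 kcal/mol at ωB97M-V/def2-TZVP. The last of these is the one we are asked about, and we write it out once again as a 29.8 kcal/mol barrier in free energy (harmonic, 1 atm) above the separated molecules at ωB97M-V/def2-TZVP//B3LYP-D3(BJ)/def2-SVP in the gas phase. Against this number, the blind forecast of 22.5 kcal/mol for the barrier in free energy (harmonic, 1 atm) above the separated molecules at ωB97M-V/def2-TZVP//B3LYP-D3(BJ)/def2-SVP in the gas phase lies 7.3 kcal/mol under the calculated value.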